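`FC(F)(F)[C:4]([CH:8]=[CH2:3])=[CH2:7].Fc1ccc(C[CH:2]=[O:9])cc1`

We begin with the ring of six reacting atoms at the saddle point, C2, C3, C8, C4, C7 and O9, in the step `FC(F)(F)[C:4]([CH:8]=[CH2:3])=[CH2:7].Fc1ccc(C[CH:2]=[O:9])cc1>>Fc1ccc(C[C@@H:2]2[CH2:3][CH:8]=[C:4](C(F)(F)F)[CH2:7][O:9]2)cc1`. As drawn, from left to right, this step is a hetero-Diels-Alder reaction of a diene with a heterodienophile.

Let us read the partners off the board. In the diene `[CH2:3]=[CH:8][C:4](=[CH2:7])C(F)(F)F`, the chain runs C3, C8, C4, C7, with methylene ends at C3 and C7 and the trifluoromethyl group on C4. In the aldehyde `[O:9]=[CH:2]Cc1ccc(F)cc1`, C2 is doubly bonded to O9 and carries a methylene group with a fluorophenyl ring. Two bonds form: C3-C2 and C7-O9. C3-C8 and C4-C7 each drop to a single bond, C2-O9 drops to a single bond, and C8-C4 rises to a double bond. The saddle point we are looking at is the exo one.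

The saddle point and the minima on both sides are optimised at B3LYP-D3(BJ)/def2-SVP, and every other level here is a single point on those geometries. The setting, unless another is named: electronic energy, B3LYP-D3(BJ)/def2-SVP, the gas phase, with a barrier measured from the separated molecules. So we have two open questions on the board. What does each change of level do to the barrier, and how high does the barrier stand at each level?

Let us take the changes one at a time. The first single point keeps the functional of the geometry and changes the basis set: in electronic energy in the gas phase, the change from B3LYP-D3(BJ)/def2-SVP to B3LYP-D3(BJ)/def2-TZVP//B3LYP-D3(BJ)/def2-SVP raises the barrier, counted from the separated molecules, by 4.1 kcal/mol. Now a different functional enters, in that same basis set: in electronic energy in the gas phase, the change from B3LYP-D3(BJ)/def2-SVP to ωB97M-V/def2-TZVP//B3LYP-D3(BJ)/def2-SVP raises the barrier, counted from the separated molecules, by 5.9 kcal/mol. A third functional comes with another basis set: in electronic energy in the gas phase, the change from B3LYP-D3(BJ)/def2-SVP to ωB97X-D/6-311+G(d,p)//B3LYP-D3(BJ)/def2-SVP raises the barrier, counted from the separated molecules, by 5.4 kcal/mol. We keep that third functional and return to the basis set of the geometry: in electronic energy in the gas phase, the change from B3LYP-D3(BJ)/def2-SVP to ωB97X-D/def2-SVP//B3LYP-D3(BJ)/def2-SVP raises the barrier, counted from the separated molecules, by 3.2 kcal/mol.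

Now for the barriers themselves, in the same order of levels: keeping the structures of the saddle point and of the minima on both sides as B3LYP-D3(BJ)/def2-SVP gave them, the barrier in electronic energy above the separated molecules in the gas phase is 17.1 kcal/mol at B3LYP-D3(BJ)/def2-SVP, 21.2 kcal/mol at B3LYP-D3(BJ)/def2-TZVP, 23.0 kcal/mol at ωB97M-V/def2-TZVP, 22.5 kcal/mol at ωB97X-D/6-311+G(d,p) and 20.3 kcal/mol at ωB97X-D/def2-SVP.

What about the two ends of the step, taken as whole molecules? For the step as drawn, we start from a reaction energy that comes to -31.4 kcal/mol between the separate, relaxed molecules of the two sides, in electronic energy at B3LYP-D3(BJ)/def2-SVP in the gas phase. Next on the board we write a reaction energy that comes to -23.7 kcal/mol between the separate, relaxed molecules of the two sides, in electronic energy at B3LYP-D3(BJ)/def2-TZVP//B3LYP-D3(BJ)/def2-SVP in the gas phase. The third entry is a reaction energy that comes to -30.9 kcal/mol between the separate, relaxed molecules of the two sides, in electronic energy at ωB97M-V/def2-TZVP//B3LYP-D3(BJ)/def2-SVP in the gas phase. Beneath it we put a reaction energy that comes to -31.0 kcal/mol between the separate, relaxed molecules of the two sides, in electronic energy at ωB97X-D/6-311+G(d,p)//B3LYP-D3(BJ)/def2-SVP in the gas phase. The list closes with a reaction energy that comes to -37.0 kcal/mol between the separate, relaxed molecules of the two sides, in electronic energy at ωB97X-D/def2-SVP//B3LYP-D3(BJ)/def2-SVP in the gas phase.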